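`[Rh+2:1]<-1<-2<-3<-4(<-[n:3]5c(c6c(nc5-c5[cH:5]nccc5)cccc6)N(C)C5CCCCCCC5)([O:2]C(C(C)(C)C)=[O:6])<-[c]5(C)[c]1(C)[c-]2(C)[c]4([c]35C)C`

The organic partner is a quinazoline, held on Rh1 through its ring nitrogen N3, with a methyl(cyclooctyl)amino group on the carbon to one side of N3 and a pyridine ring on the carbon to the other side. C5 is the pyridine carbon between the pyridine nitrogen and the ring carbon that carries the quinazoline, and it bears H5. Here is the rhodium quinazoline complex going over to its metallacycle: `[Rh+2:1]<-1<-2<-3<-4(<-[n:3]5c(c6c(nc5-c5[cH:5]nccc5)cccc6)N(C)C5CCCCCCC5)([O:2]C(C(C)(C)C)=[O:6])<-[c]5(C)[c]1(C)[c-]2(C)[c]4([c]35C)C>>[Rh+2:1]<-1<-2<-3<-4<-5([c:5]6ncccc6-c6[n:3]5c(N(C)C5CCCCCCC5)c5c(cccc5)n6)(<-[O:2]=C([OH:6])C(C)(C)C)<-[c]5(C)[c-]4([c]3(C)[c]2([c]51C)C)C` The step is a metalation of an aromatic carbon by rhodium, with the proton passed to a bound carboxylate. An arrow marks a ligand atom that lends electrons to the metal, and neighbouring carbons with arrows are held side-on as one unit. Behind the coordinates and energies stands OrbMol v2, a neural network potential. The ligands on Rh1 at the start include pentamethylcyclopentadienyl and pivalate. The pivalate holds Rh1 through O2, and O6 sits free on the same carboxyl carbon, which also carries the tert-butyl group through its central carbon. At the start C5 is within reach of Rh1, a contact that is not drawn. Opening the carboxylate chelate comes before this step and is not in the barrier. By the drawing, Rh1-C5 and H5-O6 form, and C5-H5 breaks. In the final form a chelate ring runs from Rh1 through C5 and the biaryl bond to N3, and the neutral acid stays on Rh1 through O2.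

The forecast saw the drawing, the kind of step and a note on the starting form, and no number, and it began from an electron-poor cationic metal held by the bulky ring and by N3, with O6 of the pivalate free to act as a good internal base, helped a little by the electron-donating tert-butyl group. It reasoned that C5 already touching Rh1 meant much of the cost of bringing the arene up had been paid, leaving the barrier to cover mainly the C5-H5 stretch, the turn of the carboxylate and the tilt of the pyridine ring into the metal plane. It also judged H5 relatively acidic, with C5 beside the pyridine nitrogen, and it took the coming metal-carbon bond to be strong, and both points pulled the barrier down. Against these it weighed the bulky amino group crowding the site beside N3 and the strain of forcing the biaryl towards coplanarity as the flat metallacycle formed, and it settled on a moderate barrier. For the top of the barrier it pictured a fairly concerted, somewhat early-to-central proton transfer, with the bond from Rh1 to C5 almost fully formed, C5-H5 clearly stretched and H5 nearly shared but still nearer carbon. In the product it kept the neutral acid on rhodium through its carbonyl oxygen and let the new acidic hydrogen on O6 reach toward the pyridine nitrogen. It concluded that the strong aryl-metal bond and this hydrogen bond outweighed the strain, leaving the step mildly downhill.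

The calculation gives this path. Rh1-C5 goes from 2.59 Å in the starting form to 2.21 Å at the top of the barrier and to 1.99 Å in the final form. C5-H5 passes from 1.09 Å in the starting form to 1.28 Å at the top of the barrier, and at the top of the barrier H5-O6 is 1.37 Å, in the final form 0.98 Å. At the top of the barrier the angle C5-H5-O6 comes to 158°. At the top of the barrier Rh1-O2 comes to 2.13 Å; it is 2.07 Å in the starting form and 2.19 Å in the final form. The angle O2-Rh1-C5 measures 96° at the top of the barrier. Set against the forecast, two verdicts: the guess for Rh1-C5 at the transition state, 2.20 Å, turned out 0.01 Å too short, and for C5-H5 at the transition state the guess stood at 1.37 Å, 0.09 Å too long. Now the energies. OrbMol v2 imitates ωB97M-V/def2-TZVPD, and a small network trained at this level on like steps corrected its electronic energies. The complex is a cation with one charge, computed without a counterion. The scale is gas-phase electronic energy, from the starting form. The step climbs over an activation barrier of 5.0 kcal/mol. The barrier rests on a single initial conformer. The step ends 18.3 kcal/mol below its start. The final form sits behind a return barrier of 23.3 kcal/mol. Electronic energies contain no zero-point energy, while a hydrogen moves in this step. The guess of 12.0 kcal/mol for the barrier ended up 7.0 kcal/mol too high. For the end minus the start the forecast came to -4.0 kcal/mol, 14.3 kcal/mol too high.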